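`O=[N+]([O-])c1cc[nH:9]c(=[S:1])c1.[OH2:3]`

Notes to self on one saddle point and its many barriers. Start with the drawing. The ring nitrogen N9 carries H9, and the ring carbon next to N9 carries the sulfur S1 through a double bond. A nitro group sits on the ring carbon across from N9. The partner is one water molecule, with O3 holding H3. The reaction as drawn: `O=[N+]([O-])c1cc[nH:9]c(=[S:1])c1.[OH2:3]>>O=[N+]([O-])c1cc[n:9]c([SH:1])c1.[OH2:3]`. H9-N9 breaks and H9-O3 forms; O3-H3 breaks and S1-H3 forms. That makes two bonds that form and two that break. On the right, N9 is bare, S1 holds the former H3, and the water that leaves holds the former H9 on O3. The step drawn here, read from left to right, is a tautomerisation by a 1,3-proton shift over one relay molecule.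

How high is the saddle point? And what happens to that number each time the kind of energy changes? To pin down the starting number: the level is ωB97M-V/def2-TZVP//B3LYP-D3(BJ)/ma-def2-SVP (with p functions on hydrogen) in a conductor-like polarizable continuum model of water and the energies are given in electronic energy, unless something else is named; a barrier is counted from the separated molecules; the geometries were optimised in that medium too. On that footing the saddle point has a barrier of 11.2 kcal/mol at ωB97M-V/def2-TZVP//B3LYP-D3(BJ)/ma-def2-SVP (with p functions on hydrogen) in a conductor-like polarizable continuum model of water, in electronic energy, above the separated molecules.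

Next is the vibrational term. Zero-point energy is the vibrational energy that every molecule keeps even in its lowest quantum state. With that term included, the saddle point has a barrier of 9.1 kcal/mol at ωB97M-V/def2-TZVP//B3LYP-D3(BJ)/ma-def2-SVP (with p functions on hydrogen) in a conductor-like polarizable continuum model of water, in electronic energy with zero-point energy, above the separated molecules. Enthalpy comes next, and the calculation arrives at a barrier of 7.8 kcal/mol at ωB97M-V/def2-TZVP//B3LYP-D3(BJ)/ma-def2-SVP (with p functions on hydrogen) in a conductor-like polarizable continuum model of water, in enthalpy, above the separated molecules. Then free energy, where the harmonic treatment brings a barrier of 18.8 kcal/mol at ωB97M-V/def2-TZVP//B3LYP-D3(BJ)/ma-def2-SVP (with p functions on hydrogen) in a conductor-like polarizable continuum model of water, in free energy (harmonic, 1 atm), above the separated molecules.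

What about the low modes? Treating them after Grimme brings a barrier of 19.0 kcal/mol at ωB97M-V/def2-TZVP//B3LYP-D3(BJ)/ma-def2-SVP (with p functions on hydrogen) in a conductor-like polarizable continuum model of water, in free energy (low modes after Grimme, 1 atm), above the separated molecules.

The standard state is the remaining choice. With all modes harmonic, the new standard state brings a barrier of 16.9 kcal/mol at ωB97M-V/def2-TZVP//B3LYP-D3(BJ)/ma-def2-SVP (with p functions on hydrogen) in a conductor-like polarizable continuum model of water, in free energy (harmonic, 1 M), above the separated molecules. With the low modes after Grimme, the same choice brings a barrier of 17.1 kcal/mol at ωB97M-V/def2-TZVP//B3LYP-D3(BJ)/ma-def2-SVP (with p functions on hydrogen) in a conductor-like polarizable continuum model of water, in free energy (low modes after Grimme, 1 M), above the separated molecules.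

Where does the step lead? The step has a reaction energy of 6.6 kcal/mol at ωB97M-V/def2-TZVP//B3LYP-D3(BJ)/ma-def2-SVP (with p functions on hydrogen) in a conductor-like polarizable continuum model of water, in electronic energy, between the minima at the two ends of the path. The path shows a reaction energy of 9.0 kcal/mol at B3LYP-D3(BJ)/ma-def2-SVP (with p functions on hydrogen) in a conductor-like polarizable continuum model of water, in electronic energy, between the minima at the two ends of the path.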